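`O=[C:6]=[C:2](Cl)Cl.CCOC[C:1]#[CH:7]`

Two bonds have to be made, C2-C7 and C6-C1, and I read them off `O=[C:6]=[C:2](Cl)Cl.CCOC[C:1]#[CH:7]>>CCOC[C:1]1=[CH:7][C:2](Cl)(Cl)[C:6]1=O`. I see nothing drawn as breaking. C2-C6 drops to a single bond. C1-C7 is a triple bond on the left and a double bond on the right. C1 carries the ethoxymethyl group. C2 carries both chlorines. C6 keeps its oxygen and C7 keeps its hydrogen. In the product, C1, C7, C2 and C6 make up a ring of four carbons. As drawn, from left to right, this step is a [2+2] cycloaddition of a ketene with an alkyne to a cyclobutenone.

That settles the structures, and now I need an energy. The level is B3LYP-D3(BJ)/def2-SVP in the gas phase, the energies are given in electronic energy and a barrier is counted from the separated molecules, unless something else is named. The saddle point and the minima on both sides were optimised at B3LYP-D3(BJ)/def2-SVP, and every other level is a single point on those structures. How high is the barrier at the geometry's own level? What does each other level give? How far does each of those numbers stand from the first one?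

I start with a barrier of 11.9 kcal/mol in electronic energy above the separated molecules at B3LYP-D3(BJ)/def2-SVP in the gas phase. I keep the structures and swap the basis set, and I get a barrier of 9.9 kcal/mol in electronic energy above the separated molecules at B3LYP-D3(BJ)/6-31G(d)//B3LYP-D3(BJ)/def2-SVP in the gas phase. I move on to the next name and write down a barrier of 9.0 kcal/mol in electronic energy above the separated molecules at PBE0-D3(BJ)/def2-SVP//B3LYP-D3(BJ)/def2-SVP in the gas phase. Then comes a barrier of 19.0 kcal/mol in electronic energy above the separated molecules at ωB97M-V/def2-TZVP//B3LYP-D3(BJ)/def2-SVP in the gas phase. I finish the barriers with a barrier of 19.2 kcal/mol in electronic energy above the separated molecules at ωB97X-D/def2-TZVP//B3LYP-D3(BJ)/def2-SVP in the gas phase.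

Now the product end of the step, in the same order of levels. I begin with a reaction energy that comes to -57.6 kcal/mol in electronic energy between the separate, relaxed molecules of the two sides at B3LYP-D3(BJ)/def2-SVP in the gas phase. The next entry is a reaction energy that comes to -60.2 kcal/mol in electronic energy between the separate, relaxed molecules of the two sides at B3LYP-D3(BJ)/6-31G(d)//B3LYP-D3(BJ)/def2-SVP in the gas phase. I note a reaction energy that comes to -66.6 kcal/mol in electronic energy between the separate, relaxed molecules of the two sides at PBE0-D3(BJ)/def2-SVP//B3LYP-D3(BJ)/def2-SVP in the gas phase. Then I have a reaction energy that comes to -54.6 kcal/mol in electronic energy between the separate, relaxed molecules of the two sides at ωB97M-V/def2-TZVP//B3LYP-D3(BJ)/def2-SVP in the gas phase. I close this list with a reaction energy that comes to -55.2 kcal/mol in electronic energy between the separate, relaxed molecules of the two sides at ωB97X-D/def2-TZVP//B3LYP-D3(BJ)/def2-SVP in the gas phase.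

Back to the barriers, and I set each one against the geometry's own level, one at a time. From B3LYP-D3(BJ)/def2-SVP to B3LYP-D3(BJ)/6-31G(d)//B3LYP-D3(BJ)/def2-SVP the barrier, counted from the separated molecules, falls by 2.0 kcal/mol; both barriers are in electronic energy in the gas phase. Next, from B3LYP-D3(BJ)/def2-SVP to PBE0-D3(BJ)/def2-SVP//B3LYP-D3(BJ)/def2-SVP the barrier, counted from the separated molecules, falls by 2.9 kcal/mol; both barriers are in electronic energy in the gas phase. Then, from B3LYP-D3(BJ)/def2-SVP to ωB97M-V/def2-TZVP//B3LYP-D3(BJ)/def2-SVP the barrier, counted from the separated molecules, rises by 7.1 kcal/mol; both barriers are in electronic energy in the gas phase. And for the remaining level, from B3LYP-D3(BJ)/def2-SVP to ωB97X-D/def2-TZVP//B3LYP-D3(BJ)/def2-SVP the barrier, counted from the separated molecules, rises by 7.3 kcal/mol; both barriers are in electronic energy in the gas phase.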